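`COC/[N:2]=[C:3](\C)[O:1][C:8](C)=O>>COC[N:2]([C:3](C)=[O:1])[C:8](C)=O`

`C[C:8](=O)[O:1]/[C:3](C)=[N:2]/c1cccnc1>>C[C:8](=O)[N:2](c1cccnc1)[C:3](C)=[O:1]`

The two reactions shown share their class: either one, taken from left to right as drawn, is a Mumm rearrangement.

The methoxymethyl member and the 3-pyridyl member share one reacting core. On the left-hand side of each, C3 carries a methyl group, a double bond to N2 and a single bond to O1, and O1 carries an acetyl group through its carbonyl carbon C8. On the right-hand side of each, N2 carries two acetyl groups, one through C3 and one through C8. In both reactions N2-C8 forms and O1-C8 breaks. C3-O1 rises to a double bond, and C3-N2 drops to a single bond. The one group that differs is the group on N2: methoxymethyl in the methoxymethyl member, 3-pyridyl in the 3-pyridyl member. On both sides of each reaction it stands directly on N2, an atom whose bonds change. In the methoxymethyl member the atom on N2 is a methylene carbon, and the methoxy oxygen is bonded to that carbon. In the 3-pyridyl member the atom on N2 is a ring carbon. The ring has six atoms, and one ring carbon separates the attachment point from the ring nitrogen.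

Two reaction energies within 1.0 kcal/mol of each other are too close to call; otherwise the more negative one is named as the lower; the four reaction energies are electronic energies, computed for the gas phase; the four numbers rest on the structures optimised at B3LYP-D3(BJ)/def2-SVP; one definition serves both members: right-hand side less left-hand side, taken between the reactant and the product, each at its lowest located minimum.

At M06-2X/def2-TZVP, -17.4 kcal/mol is computed as the reaction energy of the methoxymethyl member, -10.6 kcal/mol as that of the 3-pyridyl member: the methoxymethyl member is lower in reaction energy by 6.8 kcal/mol.

Taken at ωB97M-V/def2-TZVP, the reaction energy is -17.6 kcal/mol in the methoxymethyl member's case and -11.8 kcal/mol in the 3-pyridyl member's: the methoxymethyl member is lower in reaction energy by 5.8 kcal/mol.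

The difference, the 3-pyridyl member's reaction energy less the methoxymethyl member's, is itself a reaction energy: that of a formal exchange, the 3-pyridyl member's reaction run forwards and the methoxymethyl member's run backwards.

Between M06-2X/def2-TZVP and ωB97M-V/def2-TZVP the shifts in reaction energy are -0.2 kcal/mol for the methoxymethyl member, -1.2 kcal/mol for the 3-pyridyl member; the difference reads +6.8 kcal/mol at M06-2X/def2-TZVP and +5.8 kcal/mol at ωB97M-V/def2-TZVP and so changes by 1.0 kcal/mol.

For this class the count runs over 136 pairs, which draw on 109 reactions: the median sizes are 0.3 kcal/mol for the shift of a reaction energy and 0.2 kcal/mol for the change of a difference; in eight pairs out of ten the change stays at 1.0 kcal/mol or less; a lower member is named at M06-2X/def2-TZVP in 103 pairs; at ωB97M-V/def2-TZVP that member stays lower in 102, gives way in none, and the call is too close in 1; that count includes this pair.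

Looking ahead to the next pair of this class, the difference at M06-2X/def2-TZVP serves as the estimate at ωB97M-V/def2-TZVP, to within 1.0 kcal/mol eight times out of ten; the ranking is kept in 102 of 103 ranked pairs; for a single reaction energy the median shift is 0.3 kcal/mol, above the difference's 0.2 kcal/mol yet under two times that; the accuracy of either level is not what these counts test.

In this pair the difference changes by 1.0 kcal/mol, within the rule's 1.0 kcal/mol; at M06-2X/def2-TZVP as at ωB97M-V/def2-TZVP, the lower reaction energy belongs to the methoxymethyl member.

How often such an estimate holds was counted on some computed cases of the class; for further cases it may hold less often.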